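We begin at the reactant end of the path, with the two partners standing on the board as drawn: `Clc1ccc(-[c:4]2nc[cH:6][n:9][n:1]2)cc1.CCO[C:8]#[CH:3]>>CCO[c:8]1[c:4](-c2ccc(Cl)cc2)nc[cH:6][cH:3]1.[N:9]#[N:1]`. Let us take our time and write down what is joined to what. On the left we have `Clc1ccc(-[c:4]2nc[cH:6][n:9][n:1]2)cc1`, a six-membered ring of three nitrogens and three carbons, with a chlorophenyl group on one of the carbons. In the labels, C4 carries that group and is bonded to N1, N1 and N9 are neighbours, and N9 is bonded to C6, which bears a hydrogen. Beside it stands `[CH:3]#[C:8]OCC`, with a triple bond between C8 and C3. C8 carries the ethoxy group and C3 carries a hydrogen.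

Now we compare the two sides of the arrow. Two bonds form, C4-C8 and C6-C3, and two break, C4-N1 and N9-C6. The atoms N1 and N9 end up in `N#N`. The other product is `CCO[c:8]1[cH:3][cH:6]cn[c:4]1-c1ccc(Cl)cc1`, a six-membered ring with one nitrogen in it. In that ring C4 and C8 are neighbours, holding the chlorophenyl and ethoxy groups, and C3 is bonded to C6.

The step drawn here, read from left to right, is a Diels-Alder reaction of a triazine or pyridazine with an alkyne in which dinitrogen leaves in the same kinetic step. From the saddle point the path followed at this level leads down to the aromatic ring and dinitrogen and passes the bicyclic adduct's geometry without stopping at a minimum.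

Let us fix our terms on the corner of the board. The setting, unless another is named: electronic energy, B3LYP-D3(BJ)/def2-SVP, the gas phase; a barrier is measured from the complex of the two partners. The bond orders are of Wiberg's kind, in the IAO basis.

Where does the transition state lie? The transition state comes at 16% of the stretch of the path in which the bonds change. How far have the four bonds come there, on average? The four forming and breaking bonds have made 20% of their change in bond order at the transition state, on average: by that measure (under 40% early, over 60% late) it is early; where it lies on the way, in per cent of the stretch, is another measure. And which has come further there, C6-C3 or C4-C8? C6-C3 is further along than C4-C8 at the transition state.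

Now we put our eyes on the atoms C4, C8, C6 and C3, with N1 and N9 beside them: once 16% of the stretch of the path in which the bonds change lies behind, the electronic energy at B3LYP-D3(BJ)/def2-SVP in the gas phase has come to 27.0 kcal/mol above the complex of the two partners; C4-C8 measures 2.48 Å (bond order 0.19), C6-C3 measures 1.96 Å (0.46), C4-N1 measures 1.38 Å (1.25), N9-C6 measures 1.39 Å (1.21). The calculation puts a 27.0 kcal/mol barrier at B3LYP-D3(BJ)/def2-SVP in the gas phase, in electronic energy, above the complex of the two partners under this saddle point. Beside it, a second calculation finds a 30.4 kcal/mol barrier at ωB97M-V/def2-TZVP//B3LYP-D3(BJ)/def2-SVP in the gas phase, in electronic energy, above the complex of the two partners.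

Do the four bonds change together, or one after the other? Along the path C4-C8 changes before C4-N1, and along the path N9-C6 lags behind C6-C3. Of the two bonds that break, along the path N9-C6 and C4-N1 change together. The path runs in two stages through a single transition state, with no minimum between them.

We turn to the atoms C4 and N1, and to N9 and C6, keeping C8 and C3 in view: once 74% of the stretch of the path in which the bonds change lies behind, the electronic energy at B3LYP-D3(BJ)/def2-SVP in the gas phase has come to 22.5 kcal/mol below the complex of the two partners; C4-C8 measures 1.49 Å (bond order 1.03), C6-C3 measures 1.47 Å (1.12), C4-N1 measures 1.76 Å (0.61), N9-C6 measures 1.76 Å (0.61). At 74% of that stretch the path is not yet at its end: the energy there lies 74.5 kcal/mol above the minimum at the product end of the path. For the step as drawn we have a -97.0 kcal/mol reaction energy at B3LYP-D3(BJ)/def2-SVP in the gas phase, in electronic energy, between the minima at the two ends of the path.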